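Start with the groups around the reacting atoms in `COC(=O)[CH2:9][CH2:6][O:1][C:4](C(F)(F)F)=[O:2]>>COC(=O)[CH:9]=[CH2:6].FC(F)(F)[C:4](=[O:1])[OH:2]`.

As drawn, from left to right, this step is an ester pyrolysis (syn elimination of an acid from a carboxylic or carbonic ester).

The reactant, `COC(=O)[CH2:9][CH2:6][O:1][C:4](=[O:2])C(F)(F)F`, is a short chain with an ester at each end. C9 is a methylene carbon that carries H9, and it stands directly on the carbonyl carbon of the methyl ester group. C6 is the neighbouring methylene carbon, joined to C9 on one side and to O1 on the other. O1 is the singly bonded oxygen of the trifluoroacetate ester, and it links C6 to C4. C4 is the carbonyl carbon of that ester: it bears the doubly bonded O2 and the trifluoromethyl group. The methyl ester group and the trifluoromethyl group stand beside the reacting atoms, and their own bonds are the same on both sides of the arrow.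

The one molecule gives two, `[CH2:6]=[CH:9]C(=O)OC` and `[O:1]=[C:4]([OH:2])C(F)(F)F`. H9-C9 breaks and H9-O2 forms: the hydrogen goes from carbon to the carbonyl oxygen of the other ester. C6-O1 breaks, and this cuts the chain from the acid part. C9-C6 rises to a double bond. O1-C4 rises to a double bond, and C4-O2 drops to a single bond, so the two oxygens on C4 trade places as carbonyl oxygen and singly bonded oxygen. At the saddle point the reacting atoms H9, C9, C6, O1, C4 and O2 form a ring of six atoms, and the carbonyl group of the methyl ester there is s-cis to the forming C9-C6 double bond. New in methyl acrylate is the carbon-carbon double bond, with the methyl ester group on C9 and a bare methylene end at C6. New in trifluoroacetic acid is the hydroxyl group at O2.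

In this class one molecule passes through the saddle point; level, geometries and harmonic frequencies: B3LYP-D3(BJ)/def2-SVP; an ideal gas, 298.15 K, 1 atm; barriers count from the reactant at its lowest located minimum.

Added here are the changes in zero-point energy and thermal enthalpy and the entropy term, which is minus the temperature times the change in entropy.

A correction of -5.3 kcal/mol leads from 42.6 kcal/mol in electronic energy to 37.3 kcal/mol in free energy.

One molecule keeps its translation and nearly all its rotation: the entropy term alone comes to -0.6 kcal/mol.

In the 208 reactions counted for this class the median correction is -4.8 kcal/mol, four in five from -5.8 kcal/mol to -3.8 kcal/mol; here it lies inside that range.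

Taking 4.8 kcal/mol off the electronic barrier of each of these reactions gave the one in free energy to within 1.0 kcal/mol in at least four cases in five: the margin to keep.

42.6 kcal/mol less 4.8 kcal/mol leaves 37.8 kcal/mol; computed: 37.3 kcal/mol; the gap, 0.5 kcal/mol, lies inside the margin.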